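Which way round does `[CH2:4]=[N+:2]=[N-:5]` add across the triple bond of `C[C:8]#[C:7]c1ccc(Cl)cc1`?

Start with the two molecules. In the first, N2 stands in the middle of a chain of three atoms, with the methylene carbon C4 at one end and the nitrogen N5 at the other. In the second, the triple bond joins C7, which carries the chlorophenyl ring, to C8, which carries the methyl group. The two ends of the chain must bond to the two alkyne carbons, and there are two ways of pairing them.

Path 1 is `[CH2:4]=[N+:2]=[N-:5].C[C:8]#[C:7]c1ccc(Cl)cc1>>C[C:8]1=[C:7](c2ccc(Cl)cc2)[N:5]=[N:2][CH2:4]1`. Here C4-C8 forms and N5-C7 forms. In the product `C[C:8]1=[C:7](c2ccc(Cl)cc2)[N:5]=[N:2][CH2:4]1`, N5 is bonded to the carbon with the chlorophenyl ring and C4 to the carbon with the methyl group. Path 2 is `[CH2:4]=[N+:2]=[N-:5].C[C:8]#[C:7]c1ccc(Cl)cc1>>C[C:8]1=[C:7](c2ccc(Cl)cc2)[CH2:4][N:2]=[N:5]1`. Here C4-C7 forms and N5-C8 forms. In the product `C[C:8]1=[C:7](c2ccc(Cl)cc2)[CH2:4][N:2]=[N:5]1`, the pairing is reversed: C4 is bonded to the carbon with the chlorophenyl ring and N5 to the carbon with the methyl group. Each product is a five-membered ring of C4, N2, N5, C7 and C8, with one double bond between N2 and N5 and another between C7 and C8. On each path C4-N2 drops to a single bond.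

Three things stay open. How far have the new bonds come at each transition state? How high is each barrier, and how far apart do the two lie? In what respects do the two transition states differ?

At each transition state the reacting atoms form a ring of five atoms. By bond order is meant the Wiberg bond order in the IAO basis, at B3LYP-D3(BJ)/def2-SVP. Along path 1, C4-C8 stands at 33% of its change in bond order at the transition state of path 1, and N5-C7 stands at 18% of its change in bond order. Along path 2, C4-C7 stands at 29% of its change in bond order at the transition state of path 2, and N5-C8 stands at 23% of its change in bond order.

The energies come next. Unless something else is named, barriers are counted from the separated molecules and given in electronic energy, in the gas phase, at ωB97M-V/def2-TZVP//B3LYP-D3(BJ)/def2-SVP. For the two heights, the barrier in electronic energy above the separated molecules at ωB97M-V/def2-TZVP//B3LYP-D3(BJ)/def2-SVP in the gas phase on path 2, 19.0 kcal/mol, and that on path 1, 19.2 kcal/mol, are about the same. Put as a gap, the barrier in electronic energy above the separated molecules at ωB97M-V/def2-TZVP//B3LYP-D3(BJ)/def2-SVP in the gas phase of path 1 and that of path 2 lie 0.2 kcal/mol apart, which counts as about the same. On the exam question itself, path 2 and path 1 lie too close to name a winner.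

Where do the transition states stand along their paths? The transition state is early in both paths, and the mean share of their change in bond order that the two forming bonds have made at the transition state of path 2, 26%, and that at the transition state of path 1, 26%, are about the same. How evenly do the two new bonds grow on each path? The measure for this is the synchronicity, and the synchronicity at the transition state of path 1, 0.71, is smaller than that at the transition state of path 2, 0.89.

The two products come next: the reaction energy in electronic energy between the separate, relaxed molecules of the two sides at ωB97M-V/def2-TZVP//B3LYP-D3(BJ)/def2-SVP in the gas phase on path 2, -55.4 kcal/mol, and that on path 1, -55.1 kcal/mol, are about the same. Finally, for the level that supplied the geometries, the barrier in electronic energy above the separated molecules at B3LYP-D3(BJ)/def2-SVP in the gas phase on path 2, 16.2 kcal/mol, and that on path 1, 15.7 kcal/mol, are about the same.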